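`CC(=O)[CH:2]=[N+:9]=[N-:4].C/[CH:7]=[CH:3]/CO`

Start with what the drawn structures demand. C2-C7 forms and N4-C3 forms; no bond of either partner is cut outright. The two partners are `CC(=O)[CH:2]=[N+:9]=[N-:4]` and `C/[CH:7]=[CH:3]/CO`, and what comes out is `CC(=O)[C@@H:2]1[N:9]=[N:4][C@@H:3](CO)[C@@H:7]1C`.

Reading the labels with care: C2 is the carbon that carries the acetyl group, N9 is the middle nitrogen with the positive formal charge, and N4 is the terminal nitrogen with the negative one. In the alkene, C7 carries the methyl group and C3 carries the hydroxymethyl group. C7-C3 drops to a single bond. C2-N9 drops to a single bond as well. In the drawn product the ring holds C2, N9, N4, C3 and C7, five atoms, so the acetyl-bearing carbon ends up next to the methyl-bearing carbon, and the terminal nitrogen next to the carbon with the hydroxymethyl group. At the saddle point the reacting atoms form a ring of five atoms, with the acetyl carbonyl group s-trans to the reacting C2-N9 double bond.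

So much for the drawing. What is still open? How high is the climb? Where on the path does the top lie? Does the path have one stage or several? And how do the two new bonds stand relative to each other at the top?

None of this can be asked without conventions. On energies: energies are given in electronic energy at B3LYP-D3(BJ)/def2-SVP in the gas phase, unless something else is named, and a barrier is counted from the complex of the two partners. On bonding: by bond order is meant the Wiberg bond order in the IAO basis.

What has to be known at the reactant end is how far apart the two pairs of atoms stand and what has been paid in energy. In the calculation, at 2% of the stretch of the path in which the bonds change the electronic energy at B3LYP-D3(BJ)/def2-SVP in the gas phase is 11.8 kcal/mol above the complex of the two partners, with C2-C7 at 2.68 Å (bond order 0.06), N4-C3 at 2.59 Å (0.05).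

The next thing to know is the position of the top. Along the computed path, the transition state comes at 41% of the stretch of the path in which the bonds change. Judged by how far the bond changes have come, the transition state is early.

Now the two new bonds at that top, each taken against its own change. The computed bond orders say that at the transition state, C2-C7 and N4-C3 are about equally far along. Each bond also has a midpoint of its own on the path: C2-C7 reaches half of its change at 50% of the stretch of the path in which the bonds change, and N4-C3 reaches half of its change at 52% of that stretch.

Is there a resting place anywhere between the two ends? As for the shape, the path runs in one stage.

How high, then? The saddle point stands for a barrier in electronic energy above the complex of the two partners at B3LYP-D3(BJ)/def2-SVP in the gas phase that comes to 22.9 kcal/mol. A second level on the same geometry yields a barrier in electronic energy above the complex of the two partners at ωB97M-V/def2-TZVP//B3LYP-D3(BJ)/def2-SVP in the gas phase that comes to 25.6 kcal/mol.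

What remains is the product end, where the thing to look at is the closed ring and the two bonds that close it. There, at 99% of the stretch of the path in which the bonds change the electronic energy at B3LYP-D3(BJ)/def2-SVP in the gas phase is 12.8 kcal/mol below the complex of the two partners, with C2-C7 at 1.63 Å (bond order 0.92), N4-C3 at 1.61 Å (0.90).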